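Let us put the pair on the board and read the structures before anything else. Here is the member with the 3-cyanophenyl group: `N#Cc1cccc([N:2]=[N+:3]=[N-:8])c1.C[Se][CH:6]=[CH2:5]>>C[Se][C@H:6]1[N:8]=[N:3][N:2](c2cccc(C#N)c2)[CH2:5]1`. On the left stands an aryl azide, with the ring on N2, then N3 in the middle and N8 at the open end. Beside it is the selenide `[CH2:5]=[CH:6][Se]C`, which has selenium and its methyl group on C6 and a bare methylene end at C5. Two bonds form, N2-C5 and N8-C6, so a ring of five atoms closes. C5-C6 drops to a single bond, and so does N2-N3.

The other member swaps only the aryl group. Its azide is `[N-:8]=[N+:3]=[N:2]c1c(F)c(F)c(F)c(F)c1F`, and the selenide stays as it was. The group that we change stands directly on N2, an atom that gains a bond. In the cyano ring, the cyano group sits meta to the carbon that bears N2. In the other ring, fluorine occupies all five remaining positions, and two of these are ortho to that carbon.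

What might such a swap do? The forecaster reasoned that the selenium lone pair would feed electrons into the alkene and make C5 the nucleophilic end. It reasoned that anything making N2 more electrophilic should help. The forecaster judged that a single meta cyano group would withdraw only modestly, while five fluorines should pull density out of the azide and make N2 a much better acceptor. The forecaster expected the pentafluorophenyl azide to have the lower barrier, by a clear margin.

Energies are given in electronic energy at ωB97M-V/def2-TZVP//B3LYP-D3(BJ)/def2-SVP in the gas phase and a barrier is counted from the separated molecules, unless something else is named. The blind forecast that the pentafluorophenyl member would have the lower barrier holds: the barrier in electronic energy above the separated molecules at ωB97M-V/def2-TZVP//B3LYP-D3(BJ)/def2-SVP in the gas phase for the 3-cyanophenyl member, 20.9 kcal/mol, is higher than that for the pentafluorophenyl member, 19.2 kcal/mol. As to the size of the gap, the blind forecast of 3.0 kcal/mol for the gap by which the pentafluorophenyl member would lie below the other, both barriers taken in electronic energy above the separated molecules at ωB97M-V/def2-TZVP//B3LYP-D3(BJ)/def2-SVP in the gas phase, came out 1.3 kcal/mol too large, which counts as a hit. Set side by side, the barrier in electronic energy above the separated molecules at ωB97M-V/def2-TZVP//B3LYP-D3(BJ)/def2-SVP in the gas phase of the pentafluorophenyl member lies 1.7 kcal/mol below that of the 3-cyanophenyl member.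

Now we go to the saddle points. We will want charges as well, and for these by bond order is meant the Wiberg bond order in the IAO basis, by charge the IAO charge, at B3LYP-D3(BJ)/def2-SVP. As for position on the path, the transition state is early in both members.

The aryl group stands on N2. The bond to ask about now is N2-C5, and with it the new bond at the other end of the azide, N8-C6. Take the cyano member: N2-C5 at the transition state of the 3-cyanophenyl member, 2.12 Å, is shorter than N8-C6, 2.16 Å. Turning to the fluorinated azide, N8-C6 at the transition state of the pentafluorophenyl member, 2.15 Å, is longer than N2-C5, 2.11 Å. Reading across the pair, atom by atom and bond by bond, the two members are about the same in the N2-C5 distance, the N8-C6 distance, the charge on N2, the charge on N8, the charge on C5 and the charge on C6, all at the transition state.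

The step ends at the closed rings, `C[Se][C@@H]1CN(c2cccc(C#N)c2)N=N1` and `C[Se][C@@H]1CN(c2c(F)c(F)c(F)c(F)c2F)N=N1`. For the whole step, the reaction energy in electronic energy between the separate, relaxed molecules of the two sides at ωB97M-V/def2-TZVP//B3LYP-D3(BJ)/def2-SVP in the gas phase for the 3-cyanophenyl member, -31.4 kcal/mol, and that for the pentafluorophenyl member, -30.6 kcal/mol, are about the same.

One last look goes to the energies from the geometry optimisation: the barrier in electronic energy above the separated molecules at B3LYP-D3(BJ)/def2-SVP in the gas phase for the 3-cyanophenyl member, 14.7 kcal/mol, is higher than that for the pentafluorophenyl member, 13.1 kcal/mol.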